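Take the ring of five reacting atoms at the transition state of this step, exo in shape, and hold it in mind as you read the reaction: `[NH:8]=[NH+:9][NH-:7].CO[CH:2]=[CH2:6]>>CO[C@H:2]1[NH:7][NH:9][NH:8][CH2:6]1`. Which atoms make up that ring? N7, N9 and N8 come from one partner, C2 and C6 from the other.

Look at the nitrogen partner, `[NH:8]=[NH+:9][NH-:7]`. It is an open chain of three nitrogens, each with one hydrogen. N8 is joined to N9 by a double bond, N9 bears the formal positive charge, N7 bears the formal negative charge, and a single bond joins N9 to N7.

And the carbon partner, `CO[CH:2]=[CH2:6]`? Here C2 and C6 share a double bond; C2 carries the methoxy group and one hydrogen, and C6 is a methylene end.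

What has to happen to reach `CO[C@H:2]1[NH:7][NH:9][NH:8][CH2:6]1`? Count the free ends. The chain offers N7 and N8 at its two ends, the alkene offers C2 and C6, and the product joins them in pairs. Which end goes to which carbon? Read it off the drawing: N7 is bonded to C2, the carbon with the methoxy group, and N8 is bonded to C6, the methylene carbon. So N7-C2 forms and N8-C6 forms, two new bonds.

What gives way in return? N8-N9 drops to a single bond, and C6-C2 drops to a single bond. Walk round the product and you pass C2, N7, N9, N8, C6 and come back to C2, with single bonds all the way. Each nitrogen keeps its hydrogen, both formal charges are gone, and C2 now holds four different groups: the methoxy oxygen, N7, C6 and a hydrogen.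

How high is the pass on the way to this product? Each number in a solvent rests on single points at the gas-phase geometries, in electronic energy at B3LYP-D3(BJ)/def2-SVP, and is set against the gas phase; the barrier is counted from the complex of the two partners; up to 0.5 kcal/mol counts as about the same. For this step the calculation gives a barrier of 18.7 kcal/mol in the gas phase. The conductor-like model raises the barrier by 1.0 kcal/mol in acetonitrile and raises it by 0.6 kcal/mol in toluene. SMD raises the barrier by 0.5 kcal/mol in acetonitrile and lowers it by 0.1 kcal/mol in toluene: both count as about the same as in the gas phase. Between the conductor-like model and SMD the barrier differs most for toluene: by 0.7 kcal/mol, SMD's being the lower. By charge is meant the IAO charge. The labelled atoms are the three chain nitrogens N7, N9 and N8 and the two alkene carbons C2 and C6; at them N7-C2 forms, N8-C6 forms, N8-N9 drops to a single bond and C6-C2 drops to a single bond. At the transition state the labelled atoms bear 0.37 e less charge, signs aside, than at the reactant end of the path. In every 100 steps computed alike whose labelled atoms bear over 0.10 e less charge, signs aside, at the transition state, acetonitrile in the conductor-like model lowers the barrier in 31, raises it in 31 and leaves it about the same in 38: this step belongs to the 31 with the higher barrier; in SMD acetonitrile leaves this step's barrier about the same.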